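All that the forecaster could see was the structures, the bonds that change, the level, the medium and what was asked; no number of the calculation reached it. The reaction as drawn is `FC(F)(F)[C:8]#[N+:1][O-:5].COC(=O)[C:7](Br)=[CH2:9]>>COC(=O)[C@:7]1(Br)[O:5][N:1]=[C:8](C(F)(F)F)[CH2:9]1`. The step drawn here, read from left to right, is a 1,3-dipolar cycloaddition of a nitrile oxide to an alkene. Partner A is `[O-:5][N+:1]#[C:8]C(F)(F)F`, which bears N1, O5 and C8, and partner B is `[CH2:9]=[C:7](Br)C(=O)OC`, which bears C7 and C9. C8 carries the trifluoromethyl group and is joined to N1, and N1 is joined to O5. C7 carries the bromine and the ester group, and C9 is a methylene end. Two bonds form, C8-C9 and O5-C7, and a five-membered ring closes through O5, N1, C8, C9 and C7. In the drawn product C8-N1 drops to a double bond and C9-C7 drops to a single bond.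

The forecaster reasoned that the substituents would set how unevenly the two new bonds develop. C8-C9 was expected to be the more advanced bond because the forecaster pictured C9 as an open methylene end and C8 as the end of the dipole with the larger coefficient. O5-C7 was expected to trail well behind because the bromine and the ester group would stand in the way at C7. The forecaster argued that the trifluoromethyl group would drain the dipole and that the ester and the bromine would drain the alkene. Such a mismatch should put the barrier somewhat above that of a simple nitrile oxide with a plain alkene. The forecaster expected a strongly exothermic step because pi bonds would give way to new single bonds and a ring. That release of energy should keep the transition state early, with long forming bonds. The carbon-carbon distance should be the shorter of the two. The forecaster concluded with one value for the barrier above the complex of the two partners and one length for each forming bond.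

The calculation starts from the same structures. The path runs in one stage. Its optimised geometry has C8-C9 measuring 2.12 Å at the transition state. The forecast of 2.20 Å for C8-C9 came out 0.08 Å too long, which counts as a hit. The oxygen side of the ring shows O5-C7 measuring 2.61 Å. The forecast of 2.45 Å for O5-C7 came out 0.16 Å too short. The closed ring has C8-C9 measuring 1.50 Å at the product end of the path and O5-C7 measuring 1.41 Å.

Lengths alone give no measure of bonding, and bond orders come next. Charges are IAO charges and bond orders are Wiberg bond orders in the IAO basis, at B3LYP-D3(BJ)/def2-SVP. The two new bonds stand at C8-C9 with a bond order of 0.32 at the transition state and O5-C7 with a bond order of 0.14. The bonds inherited from the partners stand at C8-N1 with a bond order of 2.07, C9-C7 with a bond order of 1.60 and O5-N1 with a bond order of 1.49. Scaled against the whole change, C8-C9 has made 32% of its change in bond order, and O5-C7 has made 14% of its change in bond order. Along the path O5-C7 lags behind C8-C9. The two forming bonds have made 23% of their change in bond order on average at the transition state. As for the place of this structure on the path, the blind forecast that the transition state would be early holds: this is an early transition state.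

Charges are the next thing to read. Between the two molecules the calculation divides the charge into a net charge of -0.02 e on partner A at the transition state and a net charge of 0.02 e on partner B at the transition state. O5 carries a charge of -0.32 e on O5 at the reactant end of the path and then a charge of -0.27 e on O5 at the transition state. Its new neighbour C7 carries a charge of -0.11 e on C7 at the reactant end of the path and then a charge of -0.10 e on C7 at the transition state. On the carbon-carbon side, C8 has a charge of -0.07 e on C8 at the reactant end of the path and then a charge of -0.04 e on C8 at the transition state. Across from it, C9 has a charge of -0.24 e on C9 at the reactant end of the path and then a charge of -0.27 e on C9 at the transition state.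

Energies close the account. The level is ωB97M-V/def2-TZVP//B3LYP-D3(BJ)/def2-SVP in the gas phase and the energies are given in electronic energy, unless something else is named; a barrier is counted from the complex of the two partners. Partner A has the HOMO of partner A at -8.3 eV at B3LYP-D3(BJ)/def2-SVP and the LUMO of partner A at -0.9 eV at B3LYP-D3(BJ)/def2-SVP. Partner B has the HOMO of partner B at -7.2 eV at B3LYP-D3(BJ)/def2-SVP and the LUMO of partner B at -1.7 eV at B3LYP-D3(BJ)/def2-SVP. Pairing these orbitals across the two molecules, the gap from the HOMO of partner A to the LUMO of partner B at B3LYP-D3(BJ)/def2-SVP, 6.6 eV, is larger than the gap from the HOMO of partner B to the LUMO of partner A at B3LYP-D3(BJ)/def2-SVP, 6.3 eV. Between the ends of the path the calculation places a reaction energy of -50.1 kcal/mol in electronic energy between the minima at the two ends of the path at ωB97M-V/def2-TZVP//B3LYP-D3(BJ)/def2-SVP in the gas phase. The cost of bending each molecule into its saddle-point shape comes next: the electronic distortion energy of partner B at B3LYP-D3(BJ)/def2-SVP in the gas phase, 3.5 kcal/mol, is smaller than that of partner A, 14.1 kcal/mol. The contact of the two bent molecules brings an electronic interaction energy of -13.4 kcal/mol between the two distorted partners at the transition state at B3LYP-D3(BJ)/def2-SVP in the gas phase. The 14.1 kcal/mol of electronic energy to distort partner A, the 3.5 kcal/mol of electronic energy to distort partner B and the electronic interaction energy of -13.4 kcal/mol between them add up to the barrier of 4.2 kcal/mol in electronic energy above the separated molecules at B3LYP-D3(BJ)/def2-SVP in the gas phase. The reference figure for the step is a barrier in electronic energy above the complex of the two partners at ωB97M-V/def2-TZVP//B3LYP-D3(BJ)/def2-SVP in the gas phase that comes to 15.0 kcal/mol. The blind forecast of 13.5 kcal/mol for the barrier in electronic energy above the complex of the two partners at ωB97M-V/def2-TZVP//B3LYP-D3(BJ)/def2-SVP in the gas phase came out 1.5 kcal/mol too low, which counts as a hit.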